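`C[C:9](C)([C:6](N)=[N+:8]=[CH-:4])[CH3:2]`

Bonds to sort out in this one: C2-C4 has to be made and C2-C9 has to be broken, in `C[C:9](C)([C:6](N)=[N+:8]=[CH-:4])[CH3:2]>>C[C:9](C)=[C:6](N)/[N:8]=[CH:4]\[CH3:2]`. The steps of one class all share one pattern of changing bonds between the same elements; in this step a carbon-carbon bond forms, a carbon-carbon bond breaks, a carbon-carbon single bond becomes a double bond and a carbon-nitrogen double bond becomes a single bond; the members are steps that start from one molecule, taken from a public data set and computed anew. The sorting looks at the changing bonds and at which of them share an atom, at nothing beyond in the molecule; the members hold up to 9 non-hydrogen atoms.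

Notes on the reactant. It is a single open-chain molecule, neutral overall, with a formal plus charge on N8 and a formal minus charge on C4. As drawn, C6, N8 and C4 form a chain joined by two double bonds, with N8 in the centre. C4 is the end of that chain and carries one hydrogen. C6 carries an amino group and a single bond to C9. C9 is a quaternary carbon: beside C6 it holds three methyl groups, two of them unlabelled and the third being C2. So the reacting methyl group starts on C9 and has to end up on C4, at the far end of the chain.

Now the product, by what is new. C2-C9 breaks and C2-C4 forms, so C4 bears the methyl group C2 and its one hydrogen. C6-C9 rises to a double bond, leaving C9 with the two unlabelled methyl groups. C6-N8 drops to a single bond, and the drawing carries formal charges on neither N8 nor C4.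

The two barriers are taken from the minimum at the reactant end of the path; one level serves throughout, B3LYP-D3(BJ)/def2-SVP in the gas phase, for geometries and harmonic frequencies too; in this class one molecule passes through the saddle point. To the electronic barrier is added the change in zero-point energy, the energy that a molecule's vibrations keep even at absolute zero. In electronic energy the barrier is 56.3 kcal/mol, with zero-point energy 54.3 kcal/mol: this step's correction comes to -2.0 kcal/mol. 35 of this class's steps give a median correction of -2.0 kcal/mol; their middle four fifths span -2.3 kcal/mol to -0.6 kcal/mol; the step told here lies inside that range. A margin of 1.4 kcal/mol around the electronic barrier less 2.0 kcal/mol took in at least four in five of these steps: keep it for a further step. Here: 56.3 kcal/mol less 2.0 kcal/mol leaves 54.3 kcal/mol, against 54.3 kcal/mol computed: 0.0 kcal/mol apart, inside the margin.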